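`[Pd+:1]<-1(<-[CH2:5]=[CH:6]1C#N)([c:2]1ccc(cc1)NC(NCC(Nc1cccnc1)=O)=O)(<-[P:3](C)(C)C)<-[P:4](C)(C)C`

I begin on Pd1. An aryl ring sits there through C2. An alkene sits there through C5 and C6. C6 carries a nitrile, and C5 carries only hydrogens. Here is the step: `[Pd+:1]<-1(<-[CH2:5]=[CH:6]1C#N)([c:2]1ccc(cc1)NC(NCC(Nc1cccnc1)=O)=O)(<-[P:3](C)(C)C)<-[P:4](C)(C)C>>[Pd+:1]<-1<-2(<-[P:4](C)(C)C)(<-[P:3](C)(C)C)[C@H:6](C#N)[CH2:5][c:2]32[cH]1cc(cc3)NC(NCC(=O)Nc1cccnc1)=O`

Arrows mark atoms through which ligands lend electrons to the metal, and neighbouring carbons with arrows are held side-on as one unit. At the start Pd1 holds two trimethylphosphine ligands. Now I read the aryl ring. A urea nitrogen sits para to C2. From the urea the chain runs through a methylene and an amide to a pyridine ring. The step is an insertion of an alkene into a bond between cationic palladium and an aryl carbon. The whole holds a single positive charge overall, and the counterion was left out. The neural network potential OrbMol v2 supplied the geometries and energies. In the drawing C2-C5 forms while Pd1-C5 breaks, Pd1-C2 loosens, C5-C6 drops from a double to a single bond and Pd1-C6 becomes a sigma bond. In the end drawing I trace a new chain: the ring, then C5, then C6, then the metal. The alkene starts in the plane of the other ligands, so no turn from an upright form is in the barrier.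

The forecaster had the drawing, the kind of step, the method and a note on the starting form, but no number. The forecaster saw the alkene already lying in line for migration beside the aryl carbon, with nothing to dissociate or rearrange first. It judged that the small, strongly donating phosphines helped a little, and that the phosphine opposite the aryl kept the metal rich and the aryl carbon willing to move. It reasoned that the cyano group made the alkene a weaker donor but a better acceptor, open to attack by the aryl at the unsubstituted end, C5, with the metal left on C6 beside the nitrile. From this the forecaster expected a moderate barrier, under that of ethylene on a comparable cation but not tiny. It set the remote urea and pyridine tail aside, allowing only a little electronic help from the nitrogen. It counted a strong carbon-carbon sigma bond gained against a carbon-metal bond and a pi bond lost, with a side-on arene contact filling the vacant site, and called the step clearly downhill. At the saddle it pictured a typical forming bond and a Pd1-C2 bond only somewhat stretched, the aryl staying attached through a three-centre arrangement.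

Now the calculation. How far apart are C2 and C5 along the way? C2-C5 moves from 2.63 Å at the outset to 2.12 Å at the top and to 1.52 Å at the finish. The guess for C2-C5 in the transition state, 2.03 Å, was 0.09 Å too short. What does the metal do with the ring at the top? At the outset Pd1-C2 is 2.06 Å, at the top 2.12 Å. For Pd1-C2 in the transition structure the guess came to 2.18 Å, 0.06 Å too long. I turn to the alkene carbons. Pd1-C5 is 2.37 Å at the outset, 2.31 Å at the top and 2.72 Å at the finish. C6-C5 moves from 1.36 Å through 1.42 Å at the top to 1.53 Å. Pd1-C6 passes from 2.15 Å at the top to 2.08 Å at the finish. Then I check the phosphorus atoms. Pd1-P4 runs from 2.41 Å through 2.33 Å at the top to 2.26 Å. At the outset Pd1-P3 is 2.29 Å, at the top 2.33 Å, at the finish 2.39 Å. On Pd1, C2 lies opposite P4 at the start and C6 opposite P3 at the end; forms with the ligands rearranged were left out. What holds the ring at the finish? The ring that moved stays on Pd1 at the end, side-on through C2 and its neighbour.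

OrbMol v2 approximates ωB97M-V/def2-TZVPD; a small network trained at that level on like steps corrected its electronic energies. Energies come next. Numbers mean gas-phase electronic energy, measured from the starting form, except where stated. The step carries a barrier that comes to 4.2 kcal/mol in electronic energy. One starting conformer stands behind the barrier. For the barrier in electronic energy the guess stood at 16.0 kcal/mol, 11.8 kcal/mol too high. The same climb carries an activation barrier of 5.5 kcal/mol in free energy (298 K, one atmosphere, low modes after Grimme). Thermal terms were taken from the uncorrected potential. I also note a barrier of 36.8 kcal/mol in electronic energy for the way back. In free energy at 298 K, end minus start is -30.3 kcal/mol. Counted from the start, the final form is 32.6 kcal/mol lower in electronic energy. The guess for the end minus the start in electronic energy, -12.0 kcal/mol, turned out 20.6 kcal/mol too high.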